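In `C[CH:1](C)[C:2]1([S@:7](C)=[O:3])CCCC1>>C[C:1](C)=[C:2]1CCCC1.C[S:7][OH:3]`, H1-O3 has to form, while H1-C1 and C2-S7 have to break.

As drawn, from left to right, this step is a sulfoxide syn elimination.

The reactant `C[CH:1](C)[C:2]1([S@:7](C)=[O:3])CCCC1` is a substituted cyclopentane. Its ring carbon C2 carries no hydrogen and bears two atoms outside the ring: the sulfinyl sulfur S7 and the isopropyl carbon C1. S7 holds a methyl group and the doubly bonded O3, and its configuration is specified in the drawing. C1 carries two methyl groups and H1, its one hydrogen. H1 and O3 thus stand on different substituents of C2, H1 on the carbon branch and O3 on the sulfur branch. H1 passes from C1 to O3, and S7 leaves C2, taking its methyl group and O3 with it. C1-C2 rises to a double bond. In the alkene `C[C:1](C)=[C:2]1CCCC1`, C1 bears two methyl groups and C2 belongs to the ring, with no hydrogen on either carbon. The second product, `C[S:7][OH:3]`, is a sulfenic acid: O3 is now singly bonded to S7 and bears the former H1.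

On geometries from B3LYP-D3(BJ)/def2-SVP throughout: electronic energies in the gas phase, with barriers from the reactant at its lowest located minimum. From M06-2X/def2-TZVP to ωB97M-V/def2-TZVP this step's barrier goes from 34.8 kcal/mol to 35.8 kcal/mol: by +1.0 kcal/mol. The median move among 121 steps of its class computed alike is +1.5 kcal/mol; eight of ten of those steps lie between +1.0 kcal/mol and +1.8 kcal/mol: this step lies at the lower edge of that span. Take what M06-2X/def2-TZVP gives for the barrier of a next step computed alike, add the class's median, and the result estimates the ωB97M-V/def2-TZVP barrier within an allowance of 0.5 kcal/mol: no fewer than eight of ten counted steps lay within the allowance. With nothing added this step's barriers at M06-2X/def2-TZVP and at ωB97M-V/def2-TZVP lie 1.0 kcal/mol apart; after the median is added the sum, 36.3 kcal/mol, stands 0.5 kcal/mol away, within the allowance. This step is not among the 121 steps counted.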